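Student: What does the transition state look like when these two molecules close a ring, and what does the step cost?

Tutor: Start with the drawing, `COC(=O)[CH:8]=[N+:9]=[N-:4].CC(C)[C:3]#[CH:2]>>COC(=O)[C@@H:8]1[N:9]=[N:4][CH:2]=[C:3]1C(C)C`. Partner A is `COC(=O)[CH:8]=[N+:9]=[N-:4]`, which bears N4, C8 and N9, and partner B is `[CH:2]#[C:3]C(C)C`, which bears C2 and C3. C8 carries the ester group and one hydrogen, and it is bonded to N9, which is bonded to the terminal N4. In partner B, C3 bears the isopropyl group, and C2 at the other end of the triple bond carries a hydrogen.

As drawn, from left to right, this step is a 1,3-dipolar cycloaddition of a diazo compound to an alkyne.

Two bonds form, C8-C3 and N4-C2. The ring drawn in the product has five atoms. C8-N9 drops to a single bond, and the triple bond C3-C2 drops to a double bond.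

What can be guessed from this alone? From the structures one would expect C8 to be the nucleophilic end of partner A, and the ester group on it should dull that nucleophilicity. The forecaster judged that the alkyl-substituted alkyne would not be especially electron-poor. Neither partner should be strongly activated toward the other, and the barrier should carry that mismatch. The forecaster reasoned that C8 and C3 would have the largest frontier-orbital coefficients, so C8-C3 should be shorter and further developed at the transition state. It expected N4-C2 to trail and to stay long. It thought the isopropyl group on C3 would stretch C8-C3 somewhat. That bond should stay in front all the same.

Now to the calculation. The path runs in one stage. Its saddle point has a single imaginary frequency of 476i cm-1. The optimised structure shows lengths of 2.28 Å for C8-C3 and 2.19 Å for N4-C2 at the transition state. The forecast of 2.28 Å for C8-C3 came out exactly right, which counts as a hit. At the nitrogen end of the new ring, the forecast of 2.52 Å for N4-C2 came out 0.33 Å too long. In the finished ring the calculation has C8-C3 at 1.51 Å at the product end of the path and N4-C2 at 1.42 Å.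

A word on the yardstick for progress: by bond order is meant the Wiberg bond order in the IAO basis, by charge the IAO charge, at B3LYP-D3(BJ)/def2-SVP. How far has each new bond come? The bond order of C8-C3 at the transition state, 0.29, and that of N4-C2, 0.32, are about the same. C8-C3 has made 30% of its change in bond order at the transition state, and N4-C2 has made 29% of its change in bond order. The blind forecast that C8-C3 would be further along than N4-C2 at the transition state does not hold: C8-C3 and N4-C2 are about equally far along at the transition state. The transition state is early.

Which way does charge move between the partners? Partner A has given up 0.03 e of charge at the transition state, and partner B has taken up 0.03 e of charge at the transition state.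

That leaves the cost of the step. Here the level is ωB97M-V/def2-TZVP//B3LYP-D3(BJ)/def2-SVP in the gas phase, energies are told in electronic energy and a barrier is measured from the complex of the two partners, save where something else is named. The calculation gives a barrier of 25.0 kcal/mol above the complex of the two partners, in electronic energy at ωB97M-V/def2-TZVP//B3LYP-D3(BJ)/def2-SVP in the gas phase. The blind forecast of 21.0 kcal/mol for the barrier in electronic energy above the complex of the two partners at ωB97M-V/def2-TZVP//B3LYP-D3(BJ)/def2-SVP in the gas phase came out 4.0 kcal/mol too low. The step ends with a reaction energy of -43.2 kcal/mol between the minima at the two ends of the path, in electronic energy at ωB97M-V/def2-TZVP//B3LYP-D3(BJ)/def2-SVP in the gas phase.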